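In `[CH:9]#[N+:8][NH-:6]` the terminal carbon C9 carries one hydrogen and is joined to the central nitrogen N8, which bears the formal positive charge. The other terminal atom, N6, carries one hydrogen and the formal negative charge. In `C[C:3]([N+](=O)[O-])=[CH2:4]` the two ends of the double bond are unlike: C3 bears a nitro group and a methyl group, whereas C4 is a bare methylene end. All the substitution beyond hydrogen in this pair sits on C3.

Each end of the three-atom chain can bond to either alkene carbon, and this opens a fork with two regiochemical outcomes. Two new bonds form on each path, and at each transition state the reacting atoms form a ring of five atoms. On the substituted carbon at nitrogen path, C9-C4 forms and N6-C3 forms, giving `C[C@:3]1([N+](=O)[O-])[CH2:4][CH:9]=[N:8][NH:6]1`. There C3, with its methyl and nitro groups, is bonded to the hydrogen-bearing nitrogen N6, and C4 is a ring methylene next to C9. On the substituted carbon at carbon path, C9-C3 forms and N6-C4 forms, giving `C[C@:3]1([N+](=O)[O-])[CH:9]=[N:8][NH:6][CH2:4]1`. There C3 is bonded to C9, and the methylene C4 is bonded to N6. On both paths the alkene bond C3-C4 drops to a single bond, and the ring keeps a double bond between C9 and N8.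

The forecaster reasoned from the structures alone. The forecaster reasoned that C9 would carry the nucleophilic character of the chain and the larger frontier-orbital coefficient, with N6 as the less nucleophilic end. The forecaster reasoned that the nitro group would make the alkene strongly electron-poor, and that its electrophilic site would be C4. The forecaster expected that matching these two sites would lead to a bond between C9 and C4, with N6 closing onto C3. The forecaster thought that each path would build one bond to C3, and that the substitution there would discriminate little. The forecaster expected that the substituted carbon at nitrogen path would have the lower barrier. The forecaster guessed a figure for the gap between the two barriers as well.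

Unless something else is named, an energy here is an electronic energy at ωB97M-V/def2-TZVP on geometries from B3LYP-D3(BJ)/def2-SVP in the gas phase, and a barrier is counted from the separated molecules. As to the ordering of the two paths, the blind forecast that the substituted carbon at nitrogen path would have the lower barrier holds: the barrier in electronic energy above the separated molecules at ωB97M-V/def2-TZVP//B3LYP-D3(BJ)/def2-SVP in the gas phase on the substituted carbon at nitrogen path, 3.0 kcal/mol, is lower than that on the substituted carbon at carbon path, 4.7 kcal/mol. The blind forecast of 3.0 kcal/mol for the gap by which the substituted carbon at nitrogen path would lie below the other, both barriers taken in electronic energy above the separated molecules at ωB97M-V/def2-TZVP//B3LYP-D3(BJ)/def2-SVP in the gas phase, came out 1.3 kcal/mol too large, which counts as a hit. Side by side, the substituted carbon at nitrogen path is favoured over the substituted carbon at carbon path, of the paths computed, and the barrier in electronic energy above the separated molecules at ωB97M-V/def2-TZVP//B3LYP-D3(BJ)/def2-SVP in the gas phase of the substituted carbon at carbon path lies 1.7 kcal/mol above that of the substituted carbon at nitrogen path.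

What do the two saddle points look like? Turning to the bonds themselves, by bond order is meant the Wiberg bond order in the IAO basis, by charge the IAO charge, at B3LYP-D3(BJ)/def2-SVP. The transition state is early in both paths. C9-C4 has covered 29% of the way to its product bond order at the transition state of the substituted carbon at nitrogen path, and N6-C3 has covered 15% of the way to its product bond order. The other path pairs the same two termini with the opposite alkene carbons. C9-C3 has covered 22% of the way to its product bond order at the transition state of the substituted carbon at carbon path, and N6-C4 has covered 29% of the way to its product bond order.

The alkene carbons can be read atom by atom across the two saddle points. The methylene end and the nitro-bearing carbon show a charge of -0.27 e on C4 at the transition state of the substituted carbon at nitrogen path and a charge of 0.04 e on C3. The same two carbons show a charge of 0.02 e on C3 at the transition state of the substituted carbon at carbon path and a charge of -0.26 e on C4. For the two termini of the chain, the two paths are about the same in the charge on C9 and the charge on N6, all at the transition state.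

On the product side, the reaction energy in electronic energy between the separate, relaxed molecules of the two sides at ωB97M-V/def2-TZVP//B3LYP-D3(BJ)/def2-SVP in the gas phase on the substituted carbon at carbon path, -66.6 kcal/mol, is higher than that on the substituted carbon at nitrogen path, -73.6 kcal/mol. Finally, the barrier in electronic energy above the separated molecules at B3LYP-D3(BJ)/def2-SVP in the gas phase on the substituted carbon at carbon path, 1.5 kcal/mol, is higher than that on the substituted carbon at nitrogen path, -1.0 kcal/mol.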